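How does this bicycle give up its nitrogen bridge, and how high is the climb on the way?

Let us begin with the drawing: `COB(OC)[C@H]1C[C@H:2]2[CH:4]=[N:6][C@:5]1(C)[N:1]=[N:7]2>>COB(OC)[C@H]1C[CH:2]=[CH:4][N:6]=[C:5]1C.[N:7]#[N:1]`. C5 carries a methyl group and is bonded to N6, to N1 and to a ring carbon that bears the dimethoxyboryl group. C2 carries a hydrogen and is bonded to C4, to N7 and to a ring methylene. C4 and N6 are joined by a double bond. N1 and N7 are also joined by a double bond, and these two atoms form the bridge between C5 and C2. As drawn, from left to right, this step is a retro-Diels-Alder loss of dinitrogen from the bicyclic adduct of an azine and an alkene. C5-N1 and N7-C2 break, so N1 and N7 leave as dinitrogen. In the drawn product, C2-C4 and C5-N6 are double bonds, C4-N6 is single, and N1-N7 is the triple bond of dinitrogen.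

What would one expect from these structures alone? The forecaster reasoned that the stability of dinitrogen would carry the step through in one stage, over a single transition state with no pause at any intermediate. It expected C5-N1 to change before N7-C2, since the loss of that bond would leave a tertiary centre stabilised by the neighbouring nitrogen lone pair. The forecaster judged that a strong carbon-nitrogen bond would have to break in large part before the dinitrogen triple bond and the new conjugation paid back. It concluded that the barrier would be high, and that the transition state would be central.

Now we can turn to the calculation. Unless something else is named, an energy here is an electronic energy at B3LYP-D3(BJ)/def2-SVP in the gas phase, and a barrier is counted from the minimum at the reactant end of the path. The bond orders are of Wiberg's kind, in the IAO basis.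

Watch the bonds that tie C5 and C2 to the bridge: at 1% of the stretch of the path in which the bonds change the electronic energy at B3LYP-D3(BJ)/def2-SVP in the gas phase is 1.1 kcal/mol above the minimum at the reactant end of the path, with C5-N1 at 1.58 Å (bond order 0.85), N7-C2 at 1.56 Å (0.88).

Where on the path does the transition state lie? The transition state comes at 26% of the stretch of the path in which the bonds change. The blind forecast that the transition state would be central does not hold: the two breaking bonds have made 37% of their change in bond order at the transition state, on average: by that measure (under 40% early, over 60% late) it is early; where it lies on the way, in per cent of the stretch, is another measure.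

How high is that point? The calculation gives a barrier in electronic energy above the minimum at the reactant end of the path at ωB97M-V/def2-TZVP//B3LYP-D3(BJ)/def2-SVP in the gas phase that comes to 9.6 kcal/mol. Beside it stands a barrier in electronic energy above the minimum at the reactant end of the path at B3LYP-D3(BJ)/def2-SVP in the gas phase that comes to 6.4 kcal/mol. The blind forecast of 32.0 kcal/mol for the barrier in electronic energy above the minimum at the reactant end of the path at B3LYP-D3(BJ)/def2-SVP in the gas phase was 25.6 kcal/mol too high.

Do C5-N1 and N7-C2 change one after the other, or as a pair? The blind forecast that C5-N1 would change before N7-C2 along the path does not hold: along the path N7-C2 and C5-N1 change together. At the transition state, C5-N1 and N7-C2 are about equally far along. As to the shape of the path, the blind forecast that the path would run in one stage holds: along the path the bonds change in one stage.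

Look again at C5 with its partner N1, and at C2 with N7: at 74% of the stretch of the path in which the bonds change the electronic energy at B3LYP-D3(BJ)/def2-SVP in the gas phase is 14.5 kcal/mol below the minimum at the reactant end of the path, with C5-N1 at 2.25 Å (bond order 0.11), N7-C2 at 2.30 Å (0.11).

At 74% of that stretch the path is not yet at its end: the energy there lies 20.2 kcal/mol above the minimum at the product end of the path. The calculation finds a reaction energy of -34.7 kcal/mol in electronic energy between the minima at the two ends of the path at B3LYP-D3(BJ)/def2-SVP in the gas phase.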